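`O=[S@:7]1[O:9][CH2:6][CH:5]=[CH:3][C@@H:4]1c1ccncc1`

Start with the ring in which the bonds change: six atoms, S7, O9, C6, C5, C3 and C4, in that sequence around the ring, with C4 bonded back to S7. You see it on the left of this step: `O=[S@:7]1[O:9][CH2:6][CH:5]=[CH:3][C@@H:4]1c1ccncc1>>O=[S:7]=[O:9].c1cc(/[CH:4]=[CH:3]\[CH:5]=[CH2:6])ccn1`. The step drawn here, read from left to right, is a retro-hetero-Diels-Alder loss of sulfur dioxide from a sultine to a diene.

What is the molecule on the left? It is the sultine, a six-membered ring with sulfur and oxygen bonded to each other inside it. S7 is bonded to O9 and to C4 in the ring, and it carries one further oxygen outside the ring, drawn with a double bond. O9 links S7 to C6. C6 is a methylene end with two hydrogens. C5 and C3 each carry one hydrogen, and they share the one carbon-carbon double bond of the ring. C4 carries one hydrogen and a pyridine ring, attached through the carbon para to the pyridine nitrogen. S7 and C4 are both drawn as stereocentres.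

What sits on the atoms that lose a bond? The pyridine ring stands directly on C4, while C6 has hydrogens beside its two ring bonds.

Which bonds break? Two of them: C4-S7 and C6-O9. S7 and O9 then leave the ring as a unit, still joined to each other, and that unit with its outer oxygen is sulfur dioxide, the small product on the right. In that molecule O9-S7 rises to a double bond. Does any bond form between atoms that were apart? No: every bond on the right joins atoms that are already joined on the left.

What becomes of the four carbons that remain? C4, C3, C5 and C6 stay a chain. C4-C3 rises to a double bond, C5-C6 rises to a double bond, and C3-C5 drops to a single bond. That chain is the diene on the right, with the pyridine ring still on C4 and the methylene end at C6. Across C4-C3 it is drawn cis, the pyridine ring on the same side as C5. At the saddle point the reacting atoms form a ring of six atoms, and the shape is endo.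

Counted from the minimum at the reactant end of the path, the energies are electronic, at B3LYP-D3(BJ)/def2-SVP in the gas phase; how far a bond has come is measured by the share made of its change in Wiberg bond order from end to end of the path. The barrier comes to 22.5 kcal/mol, the reaction energy to +9.7 kcal/mol. The saddle point has C4-S7 at 2.40 Å (bond order 0.33) and C6-O9 at 1.92 Å (bond order 0.44). There the two breaking bonds have come 57% of their way on the mean; in its class, 276 steps computed alike, the median is 55% and eight of ten lie between 53% and 57%: this step lies at the upper edge of that span, within a point of its end. Cut in two at their median reaction energy, +7.3 kcal/mol, these steps part so: the less uphill half has its saddle points at a median of 54%, the other half at 56%: in this class the bonds have come less far at the saddle points of the less uphill steps; this step is of the more uphill half. Three classes computed alike, in the order of their median reaction energies, each with that median and with the median of how far the bonds have come at its saddle points: a 1,3-dipolar cycloaddition of a nitrile oxide to a nitrile, 69 steps: -52.6 kcal/mol, 21%; a [2+2] cycloaddition of a ketene with a carbonyl compound to a beta-lactone, 379 steps: -30.4 kcal/mol, 34%; this step's class, 276 steps: +7.3 kcal/mol, 55%. In this step's class the bonds have come within 2 points of the class's median in eight of ten or more of the steps: so much to allow for on a next step of the class; less far the less uphill that next step is.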